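`[N-:2]=[N+:7]=[O:3].Fc1cc(F)cc(C[C:4]#[CH:9])c1>>Fc1cc(F)cc(C[c:4]2[o:3][n:7][n:2][cH:9]2)c1`

`[N-:2]=[N+:7]=[O:3].COc1ccc(C[C:4]#[CH:9])cc1>>COc1ccc(C[c:4]2[o:3][n:7][n:2][cH:9]2)cc1`

Taken from left to right as drawn, each of the two reactions is a 1,3-dipolar cycloaddition of nitrous oxide to an alkyne.

The one group that differs is the aryl group: a 3,5-difluorophenyl group in the 3,5-difluorophenyl member, a 4-methoxyphenyl group in the 4-methoxyphenyl member. The left-hand side of each reaction holds two molecules: nitrous oxide, with the chain N2, N7, O3, and an alkyne whose triple bond joins C4 to the terminal carbon C9. C4 bears a methylene carbon, and the aryl group is attached to that methylene carbon. The right-hand side of each reaction is one molecule, with a five-membered ring of O3, N7, N2, C9 and C4. Two bonds are new on the right-hand side: O3-C4 and N2-C9. No bond between the labelled atoms is gone. C4-C9 is a triple bond on the left-hand side and a ring bond on the right-hand side, where O3-N7 and N7-N2 are ring bonds as well. The formal charges on N2 and N7 are absent from the right-hand side. On each side the aryl group stands on no atom whose bonds change and next to none: the methylene carbon lies between it and C4.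

Reaction energies are ranked with their signs, the more negative being the lower, and not ranked at 1.0 kcal/mol or less apart; right-hand side less left-hand side, taken between the separate, relaxed molecules of the two sides: that is either member's reaction energy; the four reaction energies are electronic energies, computed for the gas phase; at neither level is a structure relaxed again: reactants and products stand as optimised at B3LYP-D3(BJ)/def2-SVP.

At B3LYP-D3(BJ)/def2-SVP the 3,5-difluorophenyl member shows a reaction energy of -45.6 kcal/mol, the 4-methoxyphenyl member one of -47.4 kcal/mol; the two differ by 1.8 kcal/mol, with the 4-methoxyphenyl member the lower.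

At B3LYP-D3(BJ)/def2-TZVP the reaction energy of the 3,5-difluorophenyl member is -40.0 kcal/mol and that of the 4-methoxyphenyl member -42.3 kcal/mol: the 4-methoxyphenyl member is lower in reaction energy by 2.3 kcal/mol.

Run the 4-methoxyphenyl member's reaction forwards and the 3,5-difluorophenyl member's backwards, on paper: the energy of that exchange is the 4-methoxyphenyl member's reaction energy less the 3,5-difluorophenyl member's.

Between B3LYP-D3(BJ)/def2-SVP and B3LYP-D3(BJ)/def2-TZVP the shifts in reaction energy are +5.6 kcal/mol for the 3,5-difluorophenyl member, +5.1 kcal/mol for the 4-methoxyphenyl member; that takes the difference from -1.8 kcal/mol to -2.3 kcal/mol: a change of 0.5 kcal/mol.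

The count for this class covers 30 pairs built from 31 reactions: the median shift of a reaction energy is 5.7 kcal/mol in size, the median change of a difference 0.3 kcal/mol; eight in ten differences change by 0.5 kcal/mol or less; of 13 pairs with a lower member at B3LYP-D3(BJ)/def2-SVP, that member is still the lower at B3LYP-D3(BJ)/def2-TZVP in 12, the other one in none, and the call is too close in 1; the pairs counted for the class include this pair.

On a further pair from this class, take the difference as it stands at B3LYP-D3(BJ)/def2-SVP and use that value at B3LYP-D3(BJ)/def2-TZVP: eight pairs out of ten stay within 0.5 kcal/mol; the lower member stays the lower in 12 of 13 pairs that can be ranked; for a single reaction energy the median shift is 5.7 kcal/mol: at least twice a difference's 0.3 kcal/mol; whether either level is right in itself, these counts do not say.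

Carried over unchanged, this pair's difference would be off by 0.5 kcal/mol, within the 0.5 kcal/mol allowed; and the 4-methoxyphenyl member keeps the lower reaction energy from B3LYP-D3(BJ)/def2-SVP to B3LYP-D3(BJ)/def2-TZVP.

How often such an estimate holds was counted on some computed cases of the class; for further cases it may hold less often.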